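`CCOC(=O)[C:5](=[O:9])[CH2:3][SiH:8](C)C>>CCOC(=O)[C:5]([O:9][SiH:8](C)C)=[CH2:3]`

`C[SiH:8](C)[CH2:3][CH:5]=[O:9]>>C[SiH:8](C)[O:9][CH:5]=[CH2:3]`

The pair shown is made of two reactions of a single class: each time, from left to right as drawn, a 1,3-shift of a silyl group from carbon to oxygen.

In both reactions the same four atoms carry the change: the silicon atom Si8, with its two methyl groups and its hydrogen, the methylene carbon C3, the carbon C5 and the oxygen O9. On the left-hand side of each reaction Si8 is bonded to C3, C3 is bonded to C5, and C5 is a carbonyl carbon with O9 as its oxygen. The left-hand side of the hydrogen member is an aldehyde, that of the ethoxycarbonyl member a ketone that is also an ethyl ester. On the right-hand side of each reaction stands a silyl enol ether: O9 bridges Si8 and C5, and C3 is the terminal carbon of a carbon-carbon double bond. Si8-O9 is the new bond on that side, and Si8-C3 is gone; C3-C5 rises to a double bond, and C5-O9 drops to a single bond. The one group changed between the members stands on C5: an ethoxycarbonyl group in the ethoxycarbonyl member, a single hydrogen atom in the hydrogen member. On both sides it sits on an atom whose bonds change, joined through its own carbonyl carbon in the ethoxycarbonyl member, and the ester oxygens and the ethyl chain lie further off.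

Both reaction energies are defined alike: the difference between the reactant and the product, each at its lowest located minimum, with the left-hand side subtracted; the reaction energies compared are electronic ones, for the gas phase; the same structures, those optimised at B3LYP-D3(BJ)/def2-SVP, are used at both levels; two reaction energies within 1.0 kcal/mol of each other are too close to call; otherwise the more negative one is named as the lower.

Taken at B3LYP-D3(BJ)/def2-SVP, the reaction energy is -12.8 kcal/mol in the ethoxycarbonyl member's case and -9.5 kcal/mol in the hydrogen member's: the ethoxycarbonyl member is lower in reaction energy by 3.3 kcal/mol.

At B3LYP-D3(BJ)/def2-TZVP, -14.2 kcal/mol is computed as the reaction energy of the ethoxycarbonyl member, -11.7 kcal/mol as that of the hydrogen member: the ethoxycarbonyl member is lower in reaction energy by 2.5 kcal/mol.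

The difference, the hydrogen member's reaction energy less the ethoxycarbonyl member's, is itself a reaction energy: that of a formal exchange, the hydrogen member's reaction run forwards and the ethoxycarbonyl member's run backwards.

The step from B3LYP-D3(BJ)/def2-SVP to B3LYP-D3(BJ)/def2-TZVP changes the reaction energy of the ethoxycarbonyl member by -1.4 kcal/mol and that of the hydrogen member by -2.2 kcal/mol; that takes the difference from +3.3 kcal/mol to +2.5 kcal/mol: a change of 0.8 kcal/mol.

For 196 counted pairs from 185 reactions of the class, signs aside, the median is 2.4 kcal/mol for a reaction energy's shift and 0.5 kcal/mol for a difference's change, and 0.8 kcal/mol bounds the change in eight pairs out of ten; for the 145 pairs that can be ranked at B3LYP-D3(BJ)/def2-SVP, the ranking at B3LYP-D3(BJ)/def2-TZVP is the same in 132, reversed in none and too close to call in 13; this pair is one of the pairs counted for the class.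

If a pair is a new one of this class, take the difference at B3LYP-D3(BJ)/def2-TZVP to be its value at B3LYP-D3(BJ)/def2-SVP: within 0.8 kcal/mol of that value eight times out of ten; of the 145 ranked pairs the ranking survives in 132; single reaction energies are shifted at least twice as much, 2.4 kcal/mol against 0.5 kcal/mol in the median; what is measured is the change of level, not the error of either level.

For this pair the rule is off by 0.8 kcal/mol, a miss within the 0.8 kcal/mol that covers eight pairs in ten; the ranking is the same both times: the ethoxycarbonyl member lies lower at B3LYP-D3(BJ)/def2-SVP and at B3LYP-D3(BJ)/def2-TZVP.

How often such an estimate holds was counted on some computed cases of the class; for further cases it may hold less often.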